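A: Start with what the forecaster could see. It had the two structures, `[O:8]=[C:7]1C[CH:9]([OH:5])[CH2:6]1` and `C=C(O)CC=O`, the list of bonds that change, and the level and medium of the question. It saw no number of the calculation.

B: What do the drawings alone say?

A: The reactant is a four-membered ring with a ketone at C7 and a hydroxyl group on C9. O5-H5 breaks, O8-H5 forms, and the ring bond C9-C6 breaks. O5-C9 rises to a double bond, C7-C6 rises to a double bond, and C7-O8 drops to a single bond. The product is an open chain with an aldehyde at one end and an enol at the other.

B: And the reacting atoms?

A: O5, H5, O8, C7, C6 and C9 form a ring of six atoms at the transition state.

B: How did the forecaster reach its barrier?

A: The forecaster reasoned that the ketone would let C6 take up negative charge as the ring bond stretches. It reasoned that the arriving proton would compensate the charge building on O8. The forecaster argued that opening the small ring would pull the barrier below that of an open-chain analogue.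

B: And the look of the transition state?

A: The forecaster expected the reaction energy to be close to zero or slightly negative, so it guessed a central transition state. It pictured the proton near the midpoint between the two oxygens, and it thought the proton would stay slightly closer to O5.

B: Then the geometry. Where is the proton at the saddle point?

A: The calculation gives 1.77 Å for O8-H5 and 1.01 Å for O5-H5 and 2.38 Å for C9-C6 at the transition state. For reference, the starting minimum has an O5-H5 distance of 0.97 Å at the reactant end of the path and a C9-C6 distance of 1.56 Å.

B: How far have the bonds changed?

A: A convention is needed here: bond orders are Wiberg bond orders in the IAO basis and charges are IAO charges, at B3LYP-D3(BJ)/def2-SVP. By that count, C9-C6 has made 61% of its change in bond order at the transition state, while O5-H5 has made 19% of its change in bond order. For the new bond to oxygen, O8-H5 has made 15% of its change in bond order.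

B: What of the sequence along the path?

A: Along the path C9-C6 changes before O8-H5, and along the path O5-H5 and O8-H5 change together. Also, the path runs in one stage.

B: Does the imaginary mode show which atoms move?

A: The saddle point has a single imaginary frequency of 259i cm-1. Within that mode, C9-C6 makes up 64% of the stretching of the three forming and breaking bonds in the imaginary mode, and O5-H5 makes up 1% of the stretching of the three forming and breaking bonds in the imaginary mode.

B: Do the charges move on the oxygens?

A: The calculation gives a charge of -0.37 e on O8 at the reactant end of the path and a charge of -0.53 e on O8 at the transition state.

B: Now the energies. What is the convention?

A: Barriers are counted from the minimum at the reactant end of the path; unless something else is named they are given in electronic energy, in the gas phase, at ωB97M-V/def2-TZVP//B3LYP-D3(BJ)/def2-SVP. The calculation gives a barrier of 36.5 kcal/mol in electronic energy above the minimum at the reactant end of the path at ωB97M-V/def2-TZVP//B3LYP-D3(BJ)/def2-SVP in the gas phase.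

B: And across the whole step?

A: The calculation gives a reaction energy of -2.4 kcal/mol in electronic energy between the minima at the two ends of the path at ωB97M-V/def2-TZVP//B3LYP-D3(BJ)/def2-SVP in the gas phase.

B: Then the guesses, one by one. The barrier?

A: On the height, the blind forecast of 31.0 kcal/mol for the barrier in electronic energy above the minimum at the reactant end of the path at ωB97M-V/def2-TZVP//B3LYP-D3(BJ)/def2-SVP in the gas phase came out 5.5 kcal/mol too low.

B: The position of the transition state?

A: On that point, the blind forecast that the transition state would be central does not hold: the transition state is early.

B: The new bond to the proton?

A: On its length, the blind forecast of 1.28 Å for O8-H5 at the transition state came out 0.49 Å too short.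

B: And the old one?

A: On the hydroxyl bond, the forecast of 1.18 Å for O5-H5 came out 0.17 Å too long.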